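`c1[n:1]cc(cc1C(Nc1cc(ccc1)[C@@H](Nc1nc(ccc1)Br)C)=O)C.[CH2:3]([Br:9])c1ccc(F)cc1`

Bonds to track: N1-C3 and C3-Br9, both labelled in `c1[n:1]cc(cc1C(Nc1cc(ccc1)[C@@H](Nc1nc(ccc1)Br)C)=O)C.[CH2:3]([Br:9])c1ccc(F)cc1>>Brc1cccc(n1)N[C@H](c1cccc(NC(c2cc(c[n+:1]([CH2:3]c3ccc(cc3)F)c2)C)=O)c1)C.[Br-:9]`. N1-C3 forms. C3-Br9 breaks. Reading the drawing: N1 is the ring nitrogen of the substrate, in the ring that also bears a methyl group and the amide carbonyl. C3 is the methylene carbon of the fluorobenzyl bromide. The substrate holds other nitrogens, including one in the bromopyridine ring, but they carry no label, and the bromine on that ring stays in place. Formal charges: both reactants are neutral, while the products have plus on N1 and minus on Br9.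

As drawn, the step is an SN2 attack on an alkyl halide by a pyridine-type nitrogen.

Open questions for this one saddle point: how high is the barrier, how does the number depend on the kind of energy, and how does it depend on where the count begins?

For these notes, the zero is the isolated molecules, in gas-phase electronic energy, unless said otherwise. Both energies and geometries were taken from OrbMol v2 (a neural network potential). On that footing the computation returns a barrier of 21.2 kcal/mol, in electronic energy, above the separated molecules. A single initial conformer underlies the barrier.

Now the kind of energy. The treatment of low modes after Grimme places each vibration's entropy between that of a harmonic oscillator and that of a free rotor, nearer the rotor the softer the vibration, while zero-point energy and enthalpy stay harmonic. With that in hand, free energy (298 K, 1 atm, low modes after Grimme) in place of electronic energy raises the barrier from the separate molecules by 15.4 kcal/mol. The saddle point then carries a barrier of 36.6 kcal/mol, in free energy, above the isolated molecules.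

Next question: from where is the barrier counted, and what number does each choice give? From the complex of the two partners the electronic barrier is 9.7 kcal/mol higher than from the separate molecules. In that count the saddle point stands at a barrier of 30.9 kcal/mol, in electronic energy, above the partners' complex. Switching to free energy, the same saddle point stands at a barrier of 31.8 kcal/mol, in free energy, above the partners' complex. The potential mimics ωB97M-V in def2-TZVPD.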